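Start with the bonds, and read them off this drawing: `C/[N+:4]([O-:2])=[CH:1]/c1cccc(C#N)c1.FC(F)C[C:9]#[CH:5]>>C[N:4]1[O:2][C:9](CC(F)F)=[CH:5][C@@H:1]1c1cccc(C#N)c1`. Here C1-C5 forms and O2-C9 forms, while C1-N4 drops to a single bond and C5-C9, drawn triple on the left, stands as a double bond on the right. Do you see what that builds? The atoms C1, N4, O2, C9 and C5 close into a ring of five atoms.

Now look at the two molecules one at a time. In `C/[N+:4]([O-:2])=[CH:1]/c1cccc(C#N)c1` you have C1 doubly bonded to N4, and O2 attached to N4; N4 has a formal positive charge and O2 a formal negative one. C1 also holds the benzene ring with its cyano group, and N4 holds a methyl group. In `FC(F)C[C:9]#[CH:5]` the two ends of the triple bond differ: C5 carries a hydrogen, and C9 carries the difluoroethyl group.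

What does that difference do for you? It gives you a choice. C1 and O2 can each go to either end of the triple bond, and two pairings are possible. On the substituted carbon at oxygen path, C1-C5 forms and O2-C9 forms, the pairing drawn above, and the product is `C[N:4]1[O:2][C:9](CC(F)F)=[CH:5][C@@H:1]1c1cccc(C#N)c1`, with the difluoroethyl group on the ring carbon bonded to O2. On the substituted carbon at carbon path the partners swap: `C/[N+:4]([O-:2])=[CH:1]/c1cccc(C#N)c1.FC(F)C[C:9]#[CH:5]>>C[N:4]1[O:2][CH:5]=[C:9](CC(F)F)[C@H:1]1c1cccc(C#N)c1`. There C1-C9 forms and O2-C5 forms, and in `C[N:4]1[O:2][CH:5]=[C:9](CC(F)F)[C@H:1]1c1cccc(C#N)c1` the difluoroethyl group stands on the ring carbon bonded to C1.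

So you have three questions to carry along. How long are the new bonds at each transition state, and how far have they come? How high is each barrier? And where do the two transition states differ?

Take the substituted carbon at oxygen path. Its reacting atoms form a ring of five atoms at the saddle point. The optimised structure has 2.14 Å for C1-C5 and 2.13 Å for O2-C9 at the transition state of the substituted carbon at oxygen path. How far have those bonds come? You need a yardstick for that: by bond order is meant the Wiberg bond order in the IAO basis, at B3LYP-D3(BJ)/def2-SVP. On that measure, C1-C5 has made 37% of its change in bond order at the transition state of the substituted carbon at oxygen path, and O2-C9 has made 29% of its change in bond order.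

Now the substituted carbon at carbon path, with its own ring of five reacting atoms at the saddle point. Here you find 2.26 Å for C1-C9 and 2.00 Å for O2-C5 at the transition state of the substituted carbon at carbon path. Bond order gives the progress again: C1-C9 has made 31% of its change in bond order, and O2-C5 has made 34% of its change in bond order.

How high are the barriers, then? Unless something else is named, barriers are counted from the separated molecules and given in electronic energy, in the gas phase, at ωB97M-V/def2-TZVP//B3LYP-D3(BJ)/def2-SVP. Setting the two paths side by side, from the substituted carbon at carbon path to the substituted carbon at oxygen path the barrier in electronic energy above the separated molecules at ωB97M-V/def2-TZVP//B3LYP-D3(BJ)/def2-SVP in the gas phase goes down by 2.0 kcal/mol, from 14.7 kcal/mol to 12.7 kcal/mol. Which pairing does the calculation come down on? The substituted carbon at oxygen path is favoured over the substituted carbon at carbon path, of the paths computed.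

Look again at the substituted carbon at carbon path: are its two new bonds level with each other? O2-C5 and C1-C9 are about equally far along at the transition state of the substituted carbon at carbon path. And where do the transition states stand along their paths? The transition state is early in both paths.

What about the two ring products? In the calculation, the reaction energy in electronic energy between the separate, relaxed molecules of the two sides at ωB97M-V/def2-TZVP//B3LYP-D3(BJ)/def2-SVP in the gas phase on the substituted carbon at oxygen path, -48.8 kcal/mol, is lower than that on the substituted carbon at carbon path, -47.6 kcal/mol. Finally, you can set the barriers side by side once again: the barrier in electronic energy above the separated molecules at B3LYP-D3(BJ)/def2-SVP in the gas phase on the substituted carbon at oxygen path, 7.7 kcal/mol, is lower than that on the substituted carbon at carbon path, 9.1 kcal/mol.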